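Read off the drawing, a benzene ring with a methoxy group sits on the nitrone carbon, a methyl group sits on the nitrone nitrogen, and a methylene carbon stands next to both alkene carbons: `COc1ccc(/[CH:6]=[N+:2](/C)[O-:9])cc1.C1[CH:7]=[CH:3]1>>COc1ccc([C@@H:6]2[N:2](C)[O:9][C@H:3]3C[C@@H:7]23)cc1`. As drawn, from left to right, this step is a 1,3-dipolar cycloaddition of a nitrone to an alkene.

In the nitrone `COc1ccc(/[CH:6]=[N+:2](/C)[O-:9])cc1`, C6 carries one hydrogen and the benzene ring, with the methoxy group para to C6, and it is double-bonded to N2. N2 carries the methyl group and O9. The drawing gives N2 a formal positive charge and O9 a formal negative charge, and O9 bears nothing else. The partner `[CH:3]1=[CH:7]C1` is cyclopropene, a three-membered ring made of one methylene carbon and the two alkene carbons, C7 and C3. Each of these carries one hydrogen and is bonded to the methylene carbon, and the double bond joins them.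

Two bonds form in this step: C6-C7 and O9-C3. C6-N2 drops to a single bond, and C7-C3 drops to a single bond. O9 stays attached to N2. At the saddle point the reacting atoms C6, N2, O9, C3 and C7 form a ring of five atoms, and the shape is endo.

The product carries a new five-membered ring, closed through C6-C7 and O9-C3, and this ring shares C7-C3 with the three-membered ring. The formal charges on N2 and O9 are gone, and C6 now bears the benzene ring, one hydrogen, N2 and C7.

Geometries from B3LYP-D3(BJ)/def2-SVP; on them electronic energies in the gas phase, barriers from the separated molecules. At M06-2X/def2-TZVP this step's barrier is 11.4 kcal/mol, at ωB97M-V/def2-TZVP 10.1 kcal/mol: a move by -1.3 kcal/mol. Its class, 299 steps computed alike, has a median of -0.7 kcal/mol for that change, with eight of ten from -1.3 kcal/mol to -0.2 kcal/mol: this step lies at the lower edge of that span. The barrier at M06-2X/def2-TZVP with the class's median added came within 0.6 kcal/mol of the barrier at ωB97M-V/def2-TZVP in eight of ten or more of these steps: allow for as much on a next step of the class. For this step the sum is 10.7 kcal/mol and the barrier at ωB97M-V/def2-TZVP 10.1 kcal/mol: 0.6 kcal/mol apart, within the allowance; without the median added the miss is 1.3 kcal/mol; this step is one of the 299 steps counted.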